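Bonds to make in `CCC[C:8]#[N+:1][S-:6].C[CH:4]=[CH2:3]>>CCC[C:8]1=[N:1][S:6][C@@H:4](C)[CH2:3]1`: C8-C3 and S6-C4. Nothing in the drawing breaks outright, but C8-N1 is triple on the left and double on the right, and C3-C4 drops to a single bond.

Reading the left side: C8 carries the propyl chain and is bonded to N1, and N1 is bonded to S6. The formal charges stand on those last two atoms, positive on N1 and negative on S6. In the alkene `[CH2:3]=[CH:4]C`, C4 carries the methyl group and C3 is the methylene end. C3 ends up on C8 and C4 on S6, so the methyl group lands next to sulfur. In the product `CCC[C:8]1=[N:1][S:6][C@@H:4](C)[CH2:3]1`, the atoms C8, N1, S6, C4 and C3 make up a five-membered ring, the formal charges are gone, and C4 is a stereocentre.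

As drawn, from left to right, this step is a 1,3-dipolar cycloaddition of a nitrile sulfide to an alkene.

Where the energies come from: the saddle point and the minima on both sides were optimised at B3LYP-D3(BJ)/def2-SVP in the gas phase. The other three levels in these notes are single points on those structures: B3LYP/def2-SVP, then M06-2X/6-311+G(d,p), then ωB97M-V/def2-TZVP. I keep that order throughout, so I can find things again later.

Questions to settle for this one saddle point: in which direction, and by how much, does each single-point level shift the barrier? How high is the barrier at each level? And how much energy separates the two sides of the step at each level?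

For the bookkeeping, barriers are counted from the separated molecules; unless something else is named they are given in electronic energy, in the gas phase, at B3LYP-D3(BJ)/def2-SVP.

Shifts come ahead of the barriers themselves. In electronic energy in the gas phase, the change from B3LYP-D3(BJ)/def2-SVP to B3LYP/def2-SVP//B3LYP-D3(BJ)/def2-SVP raises the barrier, counted from the separated molecules, by 7.2 kcal/mol. Next on the list, in electronic energy in the gas phase, the change from B3LYP-D3(BJ)/def2-SVP to M06-2X/6-311+G(d,p)//B3LYP-D3(BJ)/def2-SVP raises the barrier, counted from the separated molecules, by 5.0 kcal/mol. And for the third single point, in electronic energy in the gas phase, the change from B3LYP-D3(BJ)/def2-SVP to ωB97M-V/def2-TZVP//B3LYP-D3(BJ)/def2-SVP raises the barrier, counted from the separated molecules, by 5.0 kcal/mol.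

Now the barriers, in that order, with the level of the optimisation in front. That level gives a barrier in electronic energy above the separated molecules at B3LYP-D3(BJ)/def2-SVP in the gas phase that comes to 4.7 kcal/mol. For the first single point I note a barrier in electronic energy above the separated molecules at B3LYP/def2-SVP//B3LYP-D3(BJ)/def2-SVP in the gas phase that comes to 11.9 kcal/mol. Then comes a barrier in electronic energy above the separated molecules at M06-2X/6-311+G(d,p)//B3LYP-D3(BJ)/def2-SVP in the gas phase that comes to 9.6 kcal/mol. The third single point has a barrier in electronic energy above the separated molecules at ωB97M-V/def2-TZVP//B3LYP-D3(BJ)/def2-SVP in the gas phase that comes to 9.7 kcal/mol.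

Last item for these notes: the two ends of the step, from the pair of reactants to the ring. The level of the optimisation gives a -44.4 kcal/mol reaction energy in electronic energy between the separate, relaxed molecules of the two sides at B3LYP-D3(BJ)/def2-SVP in the gas phase. For the first single point I note a -36.6 kcal/mol reaction energy in electronic energy between the separate, relaxed molecules of the two sides at B3LYP/def2-SVP//B3LYP-D3(BJ)/def2-SVP in the gas phase. Then comes a -46.3 kcal/mol reaction energy in electronic energy between the separate, relaxed molecules of the two sides at M06-2X/6-311+G(d,p)//B3LYP-D3(BJ)/def2-SVP in the gas phase. The third single point has a -50.6 kcal/mol reaction energy in electronic energy between the separate, relaxed molecules of the two sides at ωB97M-V/def2-TZVP//B3LYP-D3(BJ)/def2-SVP in the gas phase.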